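`[BH3-:8][NH3+:6].COC[C:4](c1ccc(F)cc1)=[O:1]>>[BH2:8][NH2:6].COC[C@@H:4](c1ccc(F)cc1)[OH:1]`

`[BH3-:8][NH3+:6].CCC[C:4](COC)=[O:1]>>[BH2:8][NH2:6].CCC[C@@H:4](COC)[OH:1]`

Taken from left to right as drawn, the one reaction is a transfer of two hydrogens from an amine borane to a carbonyl group and so is the other.

The 4-fluorophenyl member has a 4-fluorophenyl ring on C4 where the propyl member has a propyl chain, and that is the one change between the two reactions. On the left-hand side of each stand two molecules. One is the amine borane, with B8 bonded to N6, H8 on B8 and H6 on N6. The other is a ketone, its carbonyl group made up of C4 and O1, with a methoxymethyl group on C4. On the right-hand side stand two molecules as well: a boron-nitrogen compound that has lost H6 and H8, and a secondary alcohol. In both members, H6-O1 and H8-C4 are new bonds, H6-N6 and B8-H8 are lost, and C4-O1 drops to a single bond. The changed group stands directly on C4, an atom whose bonds change. On the left-hand side, C4 is the carbonyl carbon; on the right-hand side, it is the carbon that bears O1 and H8. In the 4-fluorophenyl member, the fluorine sits on the ring carbon opposite the one bonded to C4.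

Both reaction energies are defined alike: the difference between the separate, relaxed molecules of the two sides, with the left-hand side subtracted; which member has the lower, that is the more negative, reaction energy is said only for differences above 1.0 kcal/mol; gas phase and electronic energy are common to the four reaction energies; the structures of reactants and products were optimised once, at B3LYP-D3(BJ)/def2-SVP, and both levels use them.

At B3LYP-D3(BJ)/def2-SVP the reaction energy of the 4-fluorophenyl member is -17.6 kcal/mol and that of the propyl member -20.8 kcal/mol; the difference comes to 3.2 kcal/mol, and the lower value belongs to the propyl member.

The reaction energies at ωB97M-V/def2-TZVP are -20.8 kcal/mol (the 4-fluorophenyl member) and -22.2 kcal/mol (the propyl member): the propyl member is lower in reaction energy by 1.4 kcal/mol.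

On paper, the propyl member's reaction forwards and the 4-fluorophenyl member's backwards add up to an exchange, whose energy is the propyl member's reaction energy less the 4-fluorophenyl member's.

The 4-fluorophenyl member's reaction energy shifts by -3.2 kcal/mol between B3LYP-D3(BJ)/def2-SVP and ωB97M-V/def2-TZVP; the propyl member's shifts by -1.4 kcal/mol; with its sign, the difference is -3.2 kcal/mol before and -1.4 kcal/mol after the change, 1.8 kcal/mol apart.

In this class, where 271 pairs of 249 reactions are counted, this change of level shifts a reaction energy by 1.7 kcal/mol and the difference within a pair by 0.5 kcal/mol, median sizes; in eight pairs out of ten the difference changes by at most 1.3 kcal/mol; a lower member can be named at B3LYP-D3(BJ)/def2-SVP in 198 pairs: at ωB97M-V/def2-TZVP the same member is lower in 183, the other in none, and the call is too close in 15; this pair is part of that count.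

Given a further pair from this class, the difference at B3LYP-D3(BJ)/def2-SVP is kept as the estimate at ωB97M-V/def2-TZVP, with 1.3 kcal/mol either way covering eight cases out of ten; the ranking is kept in 183 of 198 ranked pairs; the 0.5 kcal/mol of a difference compares with 1.7 kcal/mol for a reaction energy on its own: at least double; the 1.3 kcal/mol reflects how the differences scatter, not how accurate either level is.

For this pair the rule is off by 1.8 kcal/mol, a miss outside the 1.3 kcal/mol that covers eight pairs in ten; at B3LYP-D3(BJ)/def2-SVP as at ωB97M-V/def2-TZVP, the lower reaction energy belongs to the propyl member.

How often such an estimate holds was counted on some computed cases of the class; for further cases it may hold less often.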